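`C[C:7]([CH3:8])=[C:9](C)[C:3](c1ccc(C#N)cc1)=[O:6]>>C[C:7](=[CH2:8])/[C:9](C)=[C:3](/c1ccc(C#N)cc1)[OH:6]`

`C[C:7]([CH3:8])=[C:9](C)[C:3](c1c(F)c(F)c(F)c(F)c1F)=[O:6]>>C[C:7](=[CH2:8])/[C:9](C)=[C:3](/c1c(F)c(F)c(F)c(F)c1F)[OH:6]`

Read from left to right, both reactions drawn here are of one class: each is a [1,5] sigmatropic shift of hydrogen from a methyl group, cis to the carbonyl group, to the oxygen of an enone or enal, giving a dienol.

The single change between the two structures is the aryl group on C3: a ring with a cyano group para to C3 in the 4-cyanophenyl member, and a ring with fluorine on all five remaining ring carbons in the pentafluorophenyl member. The rest of the two molecules is the same. Each reactant is an aryl ketone in which the carbonyl carbon C3 is double-bonded to O6 and single-bonded to C9. C9 carries one methyl group and is double-bonded to C7. C7 carries two methyl groups, and one of these is C8, the carbon that holds H8. In both reactions H8-O6 forms and H8-C8 breaks, so H8 passes from C8 to O6 along the chain C8, C7, C9, C3, O6. The double bonds shift along the same chain: C8-C7 rises to a double bond, C7-C9 drops to a single bond, C9-C3 rises to a double bond, and C3-O6 drops to a single bond. The aryl group is attached directly to C3, a reacting atom of this chain, and its own bond to C3 is drawn single on both sides. Each product is a dienol: C3 carries the aryl group and the hydroxyl oxygen O6, C9 keeps its methyl group, and C7 carries a methyl group and the methylene end C8.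

Which barrier is the lower is said only for gaps over 1.0 kcal/mol; the barriers are given in electronic energy, in the gas phase; both levels use one set of geometries, optimised at B3LYP-D3(BJ)/def2-SVP; the two barriers have the same kind of zero: the reactant at its lowest located minimum.

At B3LYP-D3(BJ)/def2-SVP, the 4-cyanophenyl member has a barrier of 27.6 kcal/mol and the pentafluorophenyl member one of 26.0 kcal/mol: the two lie 1.6 kcal/mol apart, and the pentafluorophenyl member has the lower barrier.

The 4-cyanophenyl member comes to a barrier of 31.5 kcal/mol at ωB97M-V/def2-TZVP, the pentafluorophenyl member to one of 29.0 kcal/mol: the two lie 2.5 kcal/mol apart, and the pentafluorophenyl member has the lower barrier.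

The barriers move by +3.9 kcal/mol for the 4-cyanophenyl member and by +3.0 kcal/mol for the pentafluorophenyl member between B3LYP-D3(BJ)/def2-SVP and ωB97M-V/def2-TZVP: the gap (the pentafluorophenyl member's barrier less the 4-cyanophenyl member's) goes from -1.6 kcal/mol to -2.5 kcal/mol and so moves by 0.9 kcal/mol.

Taking the counted pairs of the class together, 93 pairs of 86 reactions, the sizes of the moves have these medians: 2.8 kcal/mol for a barrier, 0.3 kcal/mol for a gap; for eight of ten gaps the move is 0.7 kcal/mol or less; the order that is called at B3LYP-D3(BJ)/def2-SVP, in 36 pairs, stands at ωB97M-V/def2-TZVP in 29, is turned round in none and is too close to call in 7; this pair is one of those counted.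

Where a further pair of the class comes in, carry the gap over from B3LYP-D3(BJ)/def2-SVP to ωB97M-V/def2-TZVP unchanged and allow 0.7 kcal/mol, which covers eight cases of ten; a barrier by itself moves by 2.8 kcal/mol in the median, at least twice as far as a gap (0.3 kcal/mol); these numbers leave aside how near either level comes to the truth.

This pair's gap moves by 0.9 kcal/mol, beyond the allowance of 0.7 kcal/mol; the pentafluorophenyl member has the lower barrier at B3LYP-D3(BJ)/def2-SVP and at ωB97M-V/def2-TZVP alike: the order holds.

How often such an estimate holds was counted on some computed cases of the class; for further cases it may hold less often.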